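The methoxy member is drawn as `C[C:8]#[N+:2][CH2-:5].CO/[CH:1]=[CH:6]/[N+](=O)[O-]>>CO[C@H:1]1[C:8](C)=[N:2][CH2:5][C@@H:6]1[N+](=O)[O-]`, and the ethyl member as `C[C:8]#[N+:2][CH2-:5].CC/[CH:1]=[CH:6]/[N+](=O)[O-]>>CC[C@H:1]1[C:8](C)=[N:2][CH2:5][C@@H:6]1[N+](=O)[O-]`. One class holds both reactions shown: taken from left to right as drawn, either one is a 1,3-dipolar cycloaddition of a nitrile ylide to an alkene.

One group is exchanged between the two members: C1 bears a methoxy group in the methoxy member and an ethyl group in the ethyl member. The left-hand side of each reaction holds two separate molecules. One is the nitrile ylide, the same in both members, with a formal triple bond between C8 and N2, a positive charge on N2 and a negative charge on C5. The other is the alkene, with a double bond between C1 and C6 and a nitro group on C6. The right-hand side of each reaction holds one molecule, built around a five-membered ring. The ring runs through C1, C8, N2, C5 and C6. For both members, C8-C1 forms and C5-C6 forms; these are the bonds that the left-hand side lacks. C1-C6 drops to a single bond. The carbon-nitrogen triple bond of the ylide is gone, with a carbon-nitrogen double bond in its place, and the formal charges on N2 and C5 are gone. The changed group sits directly on C1 on each side: on the left at an end of the double bond, on the right on a ring carbon bonded to C8 and C6.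

At neither level is a structure relaxed again: reactants and products stand as optimised at B3LYP-D3(BJ)/def2-SVP; the four reaction energies are electronic energies, computed for the gas phase; lower means further towards the negative; at 1.0 kcal/mol or less apart, two reaction energies are too close to call; either member's reaction energy is a difference between the separate, relaxed molecules of the two sides: right-hand side less left-hand side. The methoxy member has a reaction energy of -59.6 kcal/mol at B3LYP/def2-SVP, the ethyl member one of -64.0 kcal/mol; the ethyl member's reaction energy is the lower of the two, by 4.4 kcal/mol. Taken at B3LYP-D3(BJ)/def2-SVP, the reaction energy is -66.8 kcal/mol in the methoxy member's case and -72.2 kcal/mol in the ethyl member's: a difference of 5.4 kcal/mol, and the ethyl member lies lower. The difference, the ethyl member's reaction energy less the methoxy member's, is what a formal exchange would cost or give: the ethyl member's reaction forwards together with the methoxy member's backwards. On going from B3LYP/def2-SVP to B3LYP-D3(BJ)/def2-SVP the reaction energy of the methoxy member shifts by -7.2 kcal/mol, the one of the ethyl member by -8.2 kcal/mol: the difference goes from -4.4 kcal/mol to -5.4 kcal/mol, a change of 1.0 kcal/mol. For 328 counted pairs from 315 reactions of the class, by size, reaction energies shift by 7.4 kcal/mol in the median and differences change by 0.7 kcal/mol; eight in ten differences change by no more than 1.3 kcal/mol; for the 192 pairs that can be ranked at B3LYP/def2-SVP, the ranking at B3LYP-D3(BJ)/def2-SVP is the same in 170, reversed in 2 and too close to call in 20; the pairs counted for the class include this pair. For a pair of the class that was not counted, take the difference as it stands at B3LYP/def2-SVP and use that value at B3LYP-D3(BJ)/def2-SVP: eight pairs out of ten stay within 1.3 kcal/mol; of the 192 ranked pairs the ranking survives in 170; one reaction energy alone shifts by 7.4 kcal/mol in the median, at least double the 0.7 kcal/mol of a difference; what is measured is the change of level, not the error of either level. This pair's own difference changes by 1.0 kcal/mol between the two settings, within the rule's 1.3 kcal/mol; at B3LYP/def2-SVP as at B3LYP-D3(BJ)/def2-SVP, the lower reaction energy belongs to the ethyl member.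

How often such an estimate holds was counted on some computed cases of the class; for further cases it may hold less often.

With the geometries unchanged, a better level, ωB97M-V/def2-TZVP, gives reaction energies of -74.7 kcal/mol for the methoxy member and -79.1 kcal/mol for the ethyl member.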